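The question is which bonds change in `C[CH:2]=[C:9]=O.C[CH:7]=[C:5]=O>>C[C@@H:2]1[C:9](=O)[C@H:7](C)[C:5]1=O` and how large the barrier of this step is. As drawn, from left to right, this step is a [2+2] cycloaddition of two ketenes to a cyclobutane-1,3-dione. The bonds to be made are C2-C5 and C9-C7, and none has to be broken outright. C2-C9 drops to a single bond, and C7-C5 drops to a single bond. Both reactants are the same molecule, methylketene, drawn twice with different labels. In the first, C2 carries a methyl group and a hydrogen and is doubly bonded to C9, the central carbon of the ketene, which also has a double bond to oxygen. In the second, C7 and C5 hold those same places. The product is a four-membered ring running C2, C9, C7, C5, in which C9 and C5 are carbonyl carbons and C2 and C7 each bear a methyl group and a hydrogen. The geometries are those optimised in the gas phase, and a solvent model enters by single-point energies on them; all barriers rest on electronic energies from B3LYP-D3(BJ)/def2-SVP; a barrier is counted from the separated molecules. This step has a barrier of 11.3 kcal/mol in the gas phase and one of 6.8 kcal/mol in a conductor-like polarizable continuum model of acetonitrile, a shift of -4.5 kcal/mol with the change of medium. Looking at all 45 counted steps of this class, the median shift of the barrier is -4.7 kcal/mol; eight of ten lie between -6.5 kcal/mol and -3.3 kcal/mol; this step, itself counted, lies within that span. If a further step of this class is in question, take 4.7 kcal/mol off its barrier in the gas phase to estimate the one in the conductor-like model of acetonitrile; that estimate has a margin of 1.8 kcal/mol, the span's greatest distance from the median; the margin takes up the spread of the shift: how near a continuum model comes to a real solvent is another matter. On the present step 11.3 kcal/mol less 4.7 kcal/mol comes out at 6.6 kcal/mol; computed in the conductor-like model of acetonitrile, the barrier is 6.8 kcal/mol, so that 0.2 kcal/mol lies between the two, inside the margin; had nothing been taken off, 4.5 kcal/mol would lie between the two.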